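In `COC(=O)C[C:7]#[N+:5][S-:4].CO/[CH:6]=[CH:9]/C>>COC(=O)C[C:7]1=[N:5][S:4][C@H:6](OC)[C@H:9]1C`, a methylene group stands next to C7 and links it to a methyl ester, while a methoxy group stands on C6 and a methyl group on C9, and each of these two alkene carbons also bears one hydrogen. As drawn, from left to right, this step is a 1,3-dipolar cycloaddition of a nitrile sulfide to an alkene. The nitrile sulfide `COC(=O)C[C:7]#[N+:5][S-:4]` holds the three atoms C7, N5 and S4 in a chain: C7 is joined to N5 by a triple bond, and N5 is joined to S4 by a single bond. Its formal charges stand on N5, positive, and on S4, negative, and the molecule as a whole is neutral. The alkene `C/[CH:9]=[CH:6]/OC` has one carbon-carbon double bond, C9-C6, and is drawn as the E isomer, with the methoxy and methyl groups trans across that bond. Two bonds form in this step. C7-C9 joins the carbon end of the nitrile sulfide to the alkene carbon that bears the methyl group, and S4-C6 joins the sulfur end to the alkene carbon that bears the methoxy group. C9-C6 drops to a single bond, and C7-N5 drops to a double bond. The product `COC(=O)C[C:7]1=[N:5][S:4][C@H:6](OC)[C@H:9]1C` contains a new five-membered ring made up of C7, N5, S4, C6 and C9, with no formal charge on N5 or S4. In that ring, C6 now bears sulfur, the methoxy group and hydrogen, and C9 bears the methyl group and hydrogen, with both drawn as stereocentres. The geometries come from B3LYP-D3(BJ)/def2-SVP; the barriers, electronic energies in the gas phase, count from the separated molecules. The barrier of this step: 2.6 kcal/mol at B3LYP-D3(BJ)/def2-SVP; 8.6 kcal/mol at ωB97M-V/def2-TZVP; the move, +6.0 kcal/mol. The 453 steps of its class computed alike show +5.1 kcal/mol in the median for that change, eight of ten between +4.1 kcal/mol and +6.2 kcal/mol: this step lies inside that span. What to allow for on a next step of this class computed alike: 1.1 kcal/mol around the barrier at B3LYP-D3(BJ)/def2-SVP with the class's median added, as in eight of ten or more of these steps. Held against this step: the sum, 7.7 kcal/mol, lies 0.9 kcal/mol from the barrier at ωB97M-V/def2-TZVP, 8.6 kcal/mol: inside the allowance.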